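Which bonds appear and which are lost when this triazine meets nitroethene, and what stands at the atoms that react? In the triazine `C[c:8]1[n:1][cH:2][cH:3][n:6][n:11]1` a methyl group sits on C8, between N1 and N11, and C3, between C2 and N6, carries one hydrogen. In nitroethene `O=[N+]([O-])[CH:9]=[CH2:5]` the nitro group sits on C9, which also carries one hydrogen, and C5 is a methylene end. The product is `C[C@@:8]12[N:1]=[CH:2][C@@H:3]([N:6]=[N:11]1)[C@@H:9]([N+](=O)[O-])[CH2:5]2`. The step drawn here, read from left to right, is a Diels-Alder reaction of an azine with an alkene.

The triazine is a six-membered ring of three nitrogens, N1, N6 and N11, and three carbons, C2, C3 and C8. Two bonds form and none breaks: C8-C5 joins the methylene end to the methyl-bearing ring carbon, and C3-C9 joins the nitro-bearing carbon to the ring carbon that carries hydrogen. C5-C9 drops to a single bond. In the old ring, C8-N1, C8-N11, N6-C3 and C2-C3 drop to single bonds, while N11-N6 and N1-C2 rise to double bonds. In the product, three two-atom bridges link C8 and C3: N1 with C2, N11 with N6, and C5 with C9.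

Each reaction energy is taken between the separate, relaxed molecules of the two sides; both levels are run on one set of geometries, from B3LYP-D3(BJ)/def2-SVP; the energies are electronic, in the gas phase. At B3LYP-D3(BJ)/def2-SVP this step's reaction energy is -14.4 kcal/mol; at B3LYP-D3(BJ)/def2-TZVP it is -8.5 kcal/mol; the shift is +5.9 kcal/mol. Among the 586 steps counted for this class, the same change of level shifts the reaction energy by +6.0 kcal/mol in the median, by +5.1 kcal/mol to +7.5 kcal/mol in eight of ten; this step, one of those counted, lies inside that span. Given a further step of the class, the class's rule gives its reaction energy at B3LYP-D3(BJ)/def2-TZVP as the one at B3LYP-D3(BJ)/def2-SVP plus 6.0 kcal/mol, with a margin of 1.5 kcal/mol, as far as that span reaches from the median; such a margin covers the move from one level to the other and says nothing of the error left at the second. This step by the rule: -14.4 kcal/mol plus 6.0 kcal/mol comes to -8.4 kcal/mol; at B3LYP-D3(BJ)/def2-TZVP the calculation gives -8.5 kcal/mol; 0.1 kcal/mol apart, inside the margin. For steps of this kind the more reliable ωB97M-V/def2-TZVP puts the reaction energy about 10 kcal/mol lower than B3LYP-D3(BJ)/def2-TZVP does, which would make it about -18 kcal/mol for this step.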